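Reading `C[C:6](/[CH:1]=[N:5]/c1cccc(Cl)c1)=[N+:7]=[N-:9]>>C[c:6]1[cH:1][n:5](-c2cccc(Cl)c2)[n:9][n:7]1` for what sits at the reacting atoms: C6 carries a methyl group and the diazo unit, with N7 bound to C6 and N9 at the terminus, while C1 carries one hydrogen and N5 carries a phenyl ring with a chlorine meta to the nitrogen. The step drawn here, read from left to right, is a ring closure of an alpha-diazoimine to a 1,2,3-triazole. The reactant is an open chain that runs N9, N7, C6, C1, N5, with a single bond between C6 and C1 and a double bond between C1 and N5. N7 has the formal positive charge and N9 the formal negative one. One bond forms: N5-N9, between the imine nitrogen and the terminal diazo nitrogen, which joins the two ends of the chain. In the Kekulé form of the product, N5-C1 and C6-N7 drop to single bonds and C1-C6 rises to a double bond. The product has a new five-membered ring and no formal charges. N5 now bears the aryl group, C1 and N9 as its ring neighbours. B3LYP-D3(BJ)/def2-SVP, gas phase, for energies, geometries and harmonic frequencies alike; in this class one molecule passes through the saddle point, and both barriers count from the minimum at the reactant end of the path. The zero-point energy is the vibrational energy left at absolute zero; the saddle point's share less the starting point's is added to the electronic barrier. This step's barrier goes from 6.8 kcal/mol in electronic energy to 6.6 kcal/mol with zero-point energy: by -0.2 kcal/mol. Counted over 38 of the class's steps, the correction has a median of -0.2 kcal/mol; the middle four fifths reach from -0.3 kcal/mol to -0.1 kcal/mol; the step told here lies inside that range. On a further step of the class take 0.2 kcal/mol off the electronic barrier and keep a margin of 0.1 kcal/mol: that held in at least four of five counted steps. Applied here the rule yields 6.6 kcal/mol, the calculation 6.6 kcal/mol; that leaves 0.0 kcal/mol, which is inside the margin.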